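`N#Cc1ccc([N:2]=[N+:1]=[N-:7])cc1.C[C:8]1=[CH:9]C1`

The ring in which the bonds change has five atoms: N2, N1 and N7 of the azide, C8 and C9 of the alkene. The azide is `N#Cc1ccc([N:2]=[N+:1]=[N-:7])cc1`, a benzene ring that bears the azide group and, para to it, a cyano group. N2 is the nitrogen bonded to the benzene ring, N1 the central nitrogen with the formal positive charge, and N7 the terminal nitrogen with the formal negative charge. The alkene is `C[C:8]1=[CH:9]C1`, a three-membered carbon ring with one double bond, between C8 and C9. C8 bears a methyl group and C9 a single hydrogen; the third ring atom, which carries no label, is a methylene group bonded to both.

The two molecules join at both ends of the azide in a single step: N2-C9 forms, and N7-C8 forms. In the same step N2-N1 drops to a single bond, and C9-C8 drops to a single bond. N1 and N7 are drawn with a double bond between them on both sides of the arrow, and the formal charges are gone from the drawn product.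

That product is `C[C@@:8]12C[C@@H:9]1[N:2](c1ccc(C#N)cc1)[N:1]=[N:7]2`. Its five-membered ring holds three nitrogens and two carbons, and it shares one edge with the three-membered carbon ring. The benzene ring stays on N2, which also has single bonds to N1 and C9, and the cyano group stays para to N2 on that benzene ring. The methyl group stays on C8, whose other neighbours are N7, C9 and the methylene group. C9 keeps its hydrogen and is bonded to N2, C8 and the methylene group. As drawn, the carbon with the methyl group is joined to the terminal nitrogen, and the carbon with the hydrogen to the nitrogen that bears the benzene ring.

52 reactions that we have computed ourselves make up a card of this reaction's class: each, as drawn, a 1,3-dipolar cycloaddition of an azide to an alkene, each with a path that joins its two ends; all of them pair an azide with a cyclopropene. The level is ωB97M-V/def2-TZVP//B3LYP-D3(BJ)/def2-SVP in the gas phase, the energies are electronic, and a barrier counts from the separated molecules. The card's barriers have a median of 14.8 kcal/mol; eight of ten lie between 13.7 kcal/mol and 15.8 kcal/mol. How far such an estimate carries, the members show: left out in turn and given the median of the others, they are missed by 0.9 kcal/mol on the mean; for 90% of them the estimate lies within two kcal/mol. Left out in its turn, this reaction is given 14.7 kcal/mol. The calculation gives a barrier of 15.1 kcal/mol. Against the card's middle eight tenths this barrier lies inside the span. The estimate is 0.4 kcal/mol too low; this miss is smaller than the card's mean error, 0.9 kcal/mol. At the saddle point, N2-C9: between 2.21 Å and 2.31 Å in eight of ten of the card's reactions, 2.25 Å by the card's estimate, 2.29 Å in the calculation; N7-C8: between 2.19 Å and 2.26 Å in eight of ten of the card's reactions, 2.23 Å by the card's estimate, 2.21 Å in the calculation. By how far its bonds have changed, this is an early transition state.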